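Notes to self on the ring closure `[CH2:1]=[NH+:8][CH2-:6].N[C:3](N)=[CH2:9]>>N[C:3]1(N)[CH2:9][CH2:1][NH:8][CH2:6]1`.

Start with what the drawings show. The three-atom partner `[CH2:1]=[NH+:8][CH2-:6]` has N8 in the middle, bearing one hydrogen and a formal positive charge. On one side of it stands C1, a methylene end drawn with a double bond to N8. On the other side stands C6, a methylene end drawn with a formal negative charge. Neither carbon end carries anything but hydrogen. The two-atom partner `N[C:3](N)=[CH2:9]` is an alkene with an unequal pair of ends. C3 carries both amino groups, and C9 is a plain methylene end.

The product `N[C:3]1(N)[CH2:9][CH2:1][NH:8][CH2:6]1` is a saturated ring of five atoms, with one nitrogen in the ring and both amino groups still on C3. Reading the labels across the arrow, two bonds form: C3-C6 is a new bond, and C9-C1 is a new bond. C3-C9 drops to a single bond, and C1-N8 drops to a single bond. The formal charges on N8 and C6 are gone in the product. At the saddle point the reacting atoms form a ring of five atoms.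

Questions to carry along the path. Where in the course of the bond changes does the transition state lie? How far have the two new bonds come there, given that one of them goes to the carbon with two amino groups and the other to a bare methylene end? Does the path pass through any resting place between the ends? How high is the climb?

Conventions, once each: bond orders are Wiberg bond orders in the IAO basis, and what follows is electronic energy at B3LYP-D3(BJ)/def2-SVP in the gas phase wherever nothing else is named, with each barrier counted from the complex of the two partners.

On the number of stages, the path has a single stage.

Now walk the path from the reactant end. The thing to look at is the pair of gaps between the carbon ends of the two partners, and the point to stop at is the top of the energy profile. In the calculation, at 36% of the stretch of the path in which the bonds change the electronic energy at B3LYP-D3(BJ)/def2-SVP in the gas phase is 22.1 kcal/mol above the complex of the two partners, with C3-C6 at 2.38 Å (bond order 0.26), C9-C1 at 2.50 Å (0.26). As for its location, judged by how far the bond changes have come, the transition state is early. On the two new bonds side by side, C3-C6 and C9-C1 are about equally far along at the transition state.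

The climb itself comes out as a 22.1 kcal/mol barrier in electronic energy above the complex of the two partners at B3LYP-D3(BJ)/def2-SVP in the gas phase. A single-point energy on the same geometry gives a 20.0 kcal/mol barrier in electronic energy above the complex of the two partners at ωB97M-V/def2-TZVP//B3LYP-D3(BJ)/def2-SVP in the gas phase.

Next, the product end of the stretch. What to look at there is again the two carbon-carbon distances with their bond orders, and where the energy stands against the starting complex. The computed path shows that at 97% of the stretch of the path in which the bonds change the electronic energy at B3LYP-D3(BJ)/def2-SVP in the gas phase is 29.2 kcal/mol below the complex of the two partners, with C3-C6 at 1.70 Å (bond order 0.89), C9-C1 at 1.79 Å (0.92).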